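The bonds that have to be made and broken in `C[n:1]1[n:9][c:2](-c2ccc(F)cc2)[o:7][c:4]1=O>>C[N-:1][N+:9]#[C:2]c1ccc(F)cc1.O=[C:4]=[O:7]` are two broken ones, C2-O7 and N1-C4, and none made. The step drawn here, read from left to right, is a loss of carbon dioxide from a 1,3,4-oxadiazol-2(3H)-one to a nitrile imine. The reactant is a five-membered ring of N1, N9, C2, O7 and C4, drawn with a double bond between C2 and N9 and with no formal charges. N1 carries a methyl group. C4 is a carbonyl carbon, its exocyclic oxygen unlabelled, and it stands between N1 and O7. C2 carries a para-fluorophenyl group. The break at C2-O7 leaves C2 with two neighbours, N9 and the aryl carbon, and C2-N9 rises to a triple bond. The break at N1-C4 leaves C4 bonded to its two oxygens alone, and C4-O7 rises to a double bond. The nitrile imine is an open chain running from the methyl group through N1 and N9 to C2 and the aryl group, with a formal negative charge on N1 and a formal positive charge on N9. The second product is made up of C4, O7 and the former carbonyl oxygen. All barriers rest on electronic energies from B3LYP-D3(BJ)/def2-SVP; as its zero a barrier has the reactant at its lowest located minimum; every structure stays as optimised in the gas phase; a solvent model changes the energy alone. This step's barrier stands at 54.9 kcal/mol in the gas phase and at 52.7 kcal/mol in a conductor-like polarizable continuum model of toluene, and the shift is -2.2 kcal/mol. Looking at all 111 counted steps of this class, the same change of medium shifts the barrier by -2.1 kcal/mol in the median, and by -2.8 kcal/mol to -1.4 kcal/mol in eight of ten; this step belongs to those counted and lies within that span. Turning to a further step of this class, the barrier in the conductor-like model of toluene is estimated as the one in the gas phase less 2.1 kcal/mol, in most cases within 0.7 kcal/mol, the farthest that the span runs from its median; the margin is on the shift alone, not on how true the continuum model is. Worked through for this step, 54.9 kcal/mol less 2.1 kcal/mol equals 52.8 kcal/mol; computed in the conductor-like model of toluene, the barrier is 52.7 kcal/mol, so that 0.1 kcal/mol lies between the two, inside the margin; had nothing been taken off, 2.2 kcal/mol would lie between the two.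

How often such an estimate holds was counted on some computed cases of the class; for further cases it may hold less often.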